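When this four-membered ring opens, it can give a Z-alkene or an E-alkene: which way does it go, and what separates the two?

Let us start with what the two paths share. Here is the Z-alkene path as drawn: `C[C:2]1=[CH:1][C:6](=O)[C@:7]1(C)C1CC1>>C/[C:2]([CH:1]=[C:6]=O)=[C:7](\C)C1CC1`. And here is the E-alkene path: `C[C:2]1=[CH:1][C:6](=O)[C@@:7]1(C)C1CC1>>C/[C:2]([CH:1]=[C:6]=O)=[C:7](/C)C1CC1`. The reactants in the two drawings are mirror images, but the hand drawn is arbitrary: either enantiomer can take either path.

Read the left side of either one. The four-membered ring is made of C1, C2, C7 and C6. C1 and C2 are joined by a double bond, and C6 carries the carbonyl oxygen. C2 carries a methyl group, C1 carries one hydrogen, and C7 carries a methyl group and a cyclopropyl group.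

Now read the right side. C6-C7 breaks on both paths, and no new bond forms between atoms that were apart. The chain left behind has its bonds rewritten along its length. C6-C1 rises to a double bond, which gives C6 double bonds to C1 and to the oxygen, a ketene end. C1-C2 drops to a single bond. C2-C7 rises to a double bond. Follow C7 as a check: in the reactant it has four neighbours, and in the product it has three, one of them C2 through that double bond. The cyclopropyl ring is drawn intact on both sides.

The list of bonds is one list for both paths, so the fork lies in the name of the alkene. In the Z-alkene product, `C/[C:2]([CH:1]=[C:6]=O)=[C:7](\C)C1CC1`, the two methyl groups stand on the same side of C2-C7. In the E-alkene product, `C/C(C=C=O)=C(/C)C1CC1`, they stand on opposite sides.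

That leaves some questions open. How far has the opening come at each transition state? How high is each barrier? Does anything at the transition states tell the two paths apart?

Take the transition states. A word on terms comes in here: the bond orders are of Wiberg's kind, in the IAO basis and the charges are IAO charges, at B3LYP-D3(BJ)/def2-SVP. In the calculation, the transition state is central in both paths.

Next come the heights. Unless the sentence names something else, read every energy as electronic energy at ωB97M-V/def2-TZVP on geometries from B3LYP-D3(BJ)/def2-SVP in the gas phase and every barrier as measured from the reactant at its lowest located minimum. Setting the two paths side by side, the barrier in electronic energy above the reactant at its lowest located minimum at ωB97M-V/def2-TZVP//B3LYP-D3(BJ)/def2-SVP in the gas phase on the Z-alkene path, 32.7 kcal/mol, and that on the E-alkene path, 32.1 kcal/mol, are about the same. Written as a gap, the barrier in electronic energy above the reactant at its lowest located minimum at ωB97M-V/def2-TZVP//B3LYP-D3(BJ)/def2-SVP in the gas phase of the E-alkene path and that of the Z-alkene path lie 0.6 kcal/mol apart, which counts as about the same. On the choice you asked about, the E-alkene path and the Z-alkene path lie too close to name a winner.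

What about the transition states themselves: has C6-C7 come equally far on each path, and does charge sit differently on C6 or C7? The two paths are about the same in the share of its change in bond order that C6-C7 has made, the charge on C6 and the charge on C7, all at the transition state.

Then look at the end of each path. The two products carry the same bonds and differ in the arrangement at C2-C7. For the energy of each product against the reactant, the reaction energy in electronic energy between the reactant and the product, each at its lowest located minimum at ωB97M-V/def2-TZVP//B3LYP-D3(BJ)/def2-SVP in the gas phase on the Z-alkene path, 4.8 kcal/mol, and that on the E-alkene path, 4.1 kcal/mol, are about the same.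

Last, here is a second pair of barriers for you to set beside the pair you have already seen: the barrier in electronic energy above the reactant at its lowest located minimum at B3LYP-D3(BJ)/def2-SVP in the gas phase on the Z-alkene path, 29.4 kcal/mol, and that on the E-alkene path, 28.7 kcal/mol, are about the same.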